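Start from the drawing: `C/[CH:9]=[CH:3]/[CH:5]=[CH:1]/Cl.COCC[CH:6]=[O:7]>>COCC[C@H:6]1[C@@H:9](C)[CH:3]=[CH:5][C@@H:1](Cl)[O:7]1`. That is the methoxymethyl member. The diene is `C/[CH:9]=[CH:3]/[CH:5]=[CH:1]/Cl`, where C1 carries the chlorine, C9 carries a methyl group, and C3 and C5 are the inner carbons. Its partner here is the aldehyde `COCC[CH:6]=[O:7]`, with C6 as the carbonyl carbon and O7 as the carbonyl oxygen. In the fluoro member the same diene meets `[O:7]=[CH:6]CF` instead. Both aldehydes have one methylene carbon on C6. That methylene bears a fluorine in the fluoro member and a methoxymethyl group in the other. The one change therefore sits next to C6, an atom that gains a bond, and not on a reacting atom itself. As drawn, C9-C6 forms and C1-O7 forms, closing a six-membered ring that contains O7. C6-O7 drops to a single bond, C3-C5 rises to a double bond, and C9-C3 and C5-C1 drop to single bonds.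

The forecaster reasoned that the carbonyl would need to be made electron-poor to take up density from the diene. It thought the fluorine would drain density from the carbonyl and make C6 a better partner for C9. The forecaster thought the ether oxygen would pull only weakly across two saturated carbons. It expected that aldehyde to behave like a plain alkyl aldehyde, a poorer dienophile. It concluded that the fluoro member would have the lower barrier, and it guessed a size for the gap.

The level is ωB97M-V/def2-TZVP//B3LYP-D3(BJ)/def2-SVP in the gas phase, the energies are given in electronic energy and a barrier is counted from the separated molecules, unless something else is named. On the order of the two members, the blind forecast that the fluoro member would have the lower barrier holds: the barrier in electronic energy above the separated molecules at ωB97M-V/def2-TZVP//B3LYP-D3(BJ)/def2-SVP in the gas phase for the methoxymethyl member, 25.3 kcal/mol, is higher than that for the fluoro member, 22.3 kcal/mol. The blind forecast of 2.0 kcal/mol for the gap by which the fluoro member would lie below the other, both barriers taken in electronic energy above the separated molecules at ωB97M-V/def2-TZVP//B3LYP-D3(BJ)/def2-SVP in the gas phase, came out 1.0 kcal/mol too small, which counts as a hit.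

Counted straight across the pair, the barrier in electronic energy above the separated molecules at ωB97M-V/def2-TZVP//B3LYP-D3(BJ)/def2-SVP in the gas phase of the methoxymethyl member lies 3.0 kcal/mol above that of the fluoro member.

Now the two transition states, each endo, with the reacting atoms in a ring of six. By bond order is meant the Wiberg bond order in the IAO basis, at B3LYP-D3(BJ)/def2-SVP. The change stands one carbon from C6. The bond to look at is C9-C6, and then C1-O7. In the optimised structures, C9-C6 is further along than C1-O7 at the transition state of the fluoro member, and C9-C6 is further along than C1-O7 at the transition state of the methoxymethyl member. As for position along the path, the transition state is central in both members. Setting the two structures side by side, the two members are about the same in the C9-C6 distance, the C1-O7 distance, the share of its change in bond order that C9-C6 has made and the share of its change in bond order that C1-O7 has made, all at the transition state.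

Then the end of the step, with the ring closed: the reaction energy in electronic energy between the separate, relaxed molecules of the two sides at ωB97M-V/def2-TZVP//B3LYP-D3(BJ)/def2-SVP in the gas phase for the fluoro member, -30.1 kcal/mol, is lower than that for the methoxymethyl member, -28.7 kcal/mol.

A last comparison takes the barriers once again: the barrier in electronic energy above the separated molecules at B3LYP-D3(BJ)/def2-SVP in the gas phase for the methoxymethyl member, 21.1 kcal/mol, is higher than that for the fluoro member, 16.6 kcal/mol.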